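`Cl[C:8](=[CH2:2])[CH:4]=[O:6].C1[CH:9]=[CH:3]1`

Chlorine sits on C8 of `Cl[C:8](=[CH2:2])[CH:4]=[O:6]`, between the methylene end C2 and the aldehyde carbon C4, whose oxygen is O6. The partner `C1[CH:9]=[CH:3]1` has a methylene group bonded to both C9 and C3, the two carbons of its double bond, and each of these two bears one hydrogen. Drawn in full, the step is `Cl[C:8](=[CH2:2])[CH:4]=[O:6].C1[CH:9]=[CH:3]1>>Cl[C:8]1=[CH:4][O:6][C@H:3]2C[C@H:9]2[CH2:2]1`.

The step drawn here, read from left to right, is a hetero-Diels-Alder reaction of a heterodiene with an alkene.

C2-C9 forms, and O6-C3 forms. C2-C8 drops to a single bond, C4-O6 drops to a single bond, and C9-C3 drops to a single bond, while C8-C4 rises to a double bond. New in the product is a six-membered ring of O6, C4, C8, C2, C9 and C3, fused to the three-membered ring along C9-C3; C3 now bears O6, C9 bears C2, and the chlorine stands on the ring double bond.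

B3LYP-D3(BJ)/def2-SVP, gas phase, for energies, geometries and harmonic frequencies alike; in this class two molecules meet at the saddle point, and both barriers count from the separated molecules. The path computed for this step runs through the exo saddle point, though the endo one is lower in energy. At absolute zero the vibrations still hold energy, the zero-point energy; its change up to the saddle point corrects the electronic barrier. This step's barrier: 8.3 kcal/mol in electronic energy, 9.9 kcal/mol with zero-point energy; the correction is +1.6 kcal/mol. 153 of this class's steps give a median correction of +1.7 kcal/mol; their middle four fifths span +1.4 kcal/mol to +2.0 kcal/mol; the step told here lies inside that range. With only the electronic barrier of a further step in hand: add 1.7 kcal/mol, keep 0.3 kcal/mol as margin; at least four of five counted steps lay inside. On this step the rule predicts 10.0 kcal/mol, the calculation finds 9.9 kcal/mol, 0.1 kcal/mol away, inside the margin.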